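`C[C:2](=[CH2:1])[O:9][CH2:8][C:5]#[C:6]c1ccc([N+](=O)[O-])cc1`

A: At the saddle point the reacting atoms form a ring of six, C1, C2, O9, C8, C5 and C6, and the step is `C[C:2](=[CH2:1])[O:9][CH2:8][C:5]#[C:6]c1ccc([N+](=O)[O-])cc1>>C[C:2]([CH2:1][C:6](c1ccc([N+](=O)[O-])cc1)=[C:5]=[CH2:8])=[O:9]`.

B: Which bonds change around that ring?

A: Compare the two sides as drawn. C1-C6 forms and O9-C8 breaks. C2-O9 rises to a double bond and C1-C2 drops to a single bond. C8-C5 gains double-bond character and C5-C6 drops to a double bond. The benzene ring with its nitro group stays on C6 throughout.

A: The step drawn here, read from left to right, is a propargyl Claisen-type [3,3]-sigmatropic rearrangement to an allene.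

B: Where do the structures come from?

A: The saddle point and the minima on both sides were optimised at B3LYP-D3(BJ)/def2-SVP. Each other level is a single point on those geometries.

B: Then two things are open. How high is the barrier at each level, and what reaction energy does each level give?

A: Energies are given in electronic energy at B3LYP-D3(BJ)/def2-SVP in the gas phase and a barrier is counted from the reactant at its lowest located minimum, unless something else is named. For this saddle point the calculation finds a 28.4 kcal/mol barrier above the reactant at its lowest located minimum, in electronic energy at B3LYP-D3(BJ)/def2-SVP in the gas phase.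

B: And PBE0-D3(BJ)/def2-SVP?

A: Here the step has a 29.3 kcal/mol barrier above the reactant at its lowest located minimum, in electronic energy at PBE0-D3(BJ)/def2-SVP//B3LYP-D3(BJ)/def2-SVP in the gas phase.

B: What about ωB97X-D/def2-SVP, and then ωB97X-D/def2-TZVP?

A: The first of these assigns the step a 33.5 kcal/mol barrier above the reactant at its lowest located minimum, in electronic energy at ωB97X-D/def2-SVP//B3LYP-D3(BJ)/def2-SVP in the gas phase. The second assigns it a 33.3 kcal/mol barrier above the reactant at its lowest located minimum, in electronic energy at ωB97X-D/def2-TZVP//B3LYP-D3(BJ)/def2-SVP in the gas phase.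

B: And ωB97M-V/def2-TZVP?

A: That single point yields a 32.7 kcal/mol barrier above the reactant at its lowest located minimum, in electronic energy at ωB97M-V/def2-TZVP//B3LYP-D3(BJ)/def2-SVP in the gas phase.

B: Now the two ends of the step, in the same order of levels.

A: The geometry's own level gives a reaction energy of -24.8 kcal/mol between the reactant and the product, each at its lowest located minimum, in electronic energy at B3LYP-D3(BJ)/def2-SVP in the gas phase. Next stands a reaction energy of -25.6 kcal/mol between the reactant and the product, each at its lowest located minimum, in electronic energy at PBE0-D3(BJ)/def2-SVP//B3LYP-D3(BJ)/def2-SVP in the gas phase. Then come a reaction energy of -25.4 kcal/mol between the reactant and the product, each at its lowest located minimum, in electronic energy at ωB97X-D/def2-SVP//B3LYP-D3(BJ)/def2-SVP in the gas phase and a reaction energy of -24.0 kcal/mol between the reactant and the product, each at its lowest located minimum, in electronic energy at ωB97X-D/def2-TZVP//B3LYP-D3(BJ)/def2-SVP in the gas phase. The list closes with a reaction energy of -23.3 kcal/mol between the reactant and the product, each at its lowest located minimum, in electronic energy at ωB97M-V/def2-TZVP//B3LYP-D3(BJ)/def2-SVP in the gas phase.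

B: Back to the saddle point. How far does each single point lie from the barrier at the geometry's own level?

A: Set against B3LYP-D3(BJ)/def2-SVP, PBE0-D3(BJ)/def2-SVP//B3LYP-D3(BJ)/def2-SVP moves the barrier, counted from the reactant at its lowest located minimum, by 0.9 kcal/mol: the two values count as about the same; both barriers are in electronic energy in the gas phase.

B: And the pair that share a name?

A: Set against B3LYP-D3(BJ)/def2-SVP, ωB97X-D/def2-SVP//B3LYP-D3(BJ)/def2-SVP raises the barrier, counted from the reactant at its lowest located minimum, by 5.1 kcal/mol; both barriers are in electronic energy in the gas phase. With the triple-zeta basis set of that pair, set against B3LYP-D3(BJ)/def2-SVP, ωB97X-D/def2-TZVP//B3LYP-D3(BJ)/def2-SVP raises the barrier, counted from the reactant at its lowest located minimum, by 4.9 kcal/mol; both barriers are in electronic energy in the gas phase.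

B: That leaves one level.

A: Set against B3LYP-D3(BJ)/def2-SVP, ωB97M-V/def2-TZVP//B3LYP-D3(BJ)/def2-SVP raises the barrier, counted from the reactant at its lowest located minimum, by 4.3 kcal/mol; both barriers are in electronic energy in the gas phase.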